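Bonds to make and undo in `C[Si](C)(C)[N:4]=[N+:8]=[N-:3].C1CC1[CH:7]=[CH2:2]>>C[Si](C)(C)[N:4]1[N:8]=[N:3][C@H:7](C2CC2)[CH2:2]1`: N4-C2 and N3-C7 are the new ones, N4-N8 drops to a single bond, and C2-C7 drops to a single bond. As drawn, from left to right, this step is a 1,3-dipolar cycloaddition of an azide to an alkene.

Now the two molecules, one at a time. The azide is trimethylsilyl azide: a silicon atom carrying three methyl groups, bonded to N4. Its nitrogen chain runs N4, N8, N3, with the formal plus charge drawn on N8 and the formal minus charge on N3. N4 bears the silyl group, and N3 is the bare terminal nitrogen. The alkene is vinylcyclopropane, with its double bond between C2 and C7. C2 is the open end, a methylene carrying two hydrogens. C7 carries one hydrogen and the cyclopropyl group, a ring of three carbons that is drawn intact on both sides of the arrow.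

The pairing as drawn: the silyl-bearing nitrogen N4 joins the methylene end C2, and the terminal nitrogen N3 joins the cyclopropyl-bearing carbon C7. N8-N3 is drawn as a double bond on both sides of the arrow. No bond is drawn as broken outright.

New in the product is a ring of five atoms holding three nitrogens and two carbons, neutral as drawn, with both formal charges gone. N4 now bears silicon, N8 and C2, and C7 is a stereocentre bearing hydrogen, the cyclopropyl group, N3 and C2.

Geometries from B3LYP-D3(BJ)/def2-SVP; on them electronic energies in the gas phase, barriers from the separated molecules. This step's barrier reads 25.5 kcal/mol at B3LYP/def2-SVP and 18.6 kcal/mol at B3LYP-D3(BJ)/def2-SVP, a move by -6.9 kcal/mol. The 443 steps of its class computed alike show -7.8 kcal/mol in the median for that change, eight of ten between -9.4 kcal/mol and -6.3 kcal/mol: this step lies inside that span. A next step of this class computed alike: its barrier at B3LYP/def2-SVP plus the class's median, give or take 1.6 kcal/mol, is what to expect at B3LYP-D3(BJ)/def2-SVP: it held in eight of ten or more of these steps. For this step too the sum came within the allowance: 17.7 kcal/mol, 0.9 kcal/mol from its barrier at B3LYP-D3(BJ)/def2-SVP.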